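Here is the step you will walk through: `[Pd+:4]([c:6]1c(cccc1F)N/N=C1\C(=[O:8])Oc2c(C1=O)cc(cc2)-c1ccccc1)(<-[OH:5][B-:1]([c:2]1ccc(cc1)F)(O)O)<-[P:3](C(C)(C)C)(C)C(C)(C)C>>[Pd:4](<-[P:3](C(C)(C)C)(C)C(C)(C)C)([c:2]1ccc(cc1)F)([c:6]1c(cccc1F)N/N=C1\C(=[O:8])Oc2ccc(-c3ccccc3)cc2C1=O)<-[OH:5][B:1](O)O`

The origin of both geometries and energies is the neural network potential OrbMol v2.

Start at the far end of the drawing, at the free phenyl ring. It hangs on a benzene ring, and that benzene ring is fused to a six-membered ring holding a ring oxygen and two carbonyl groups. The carbonyl next to the ring oxygen carries O8. Between the two carbonyl carbons sits a carbon double-bonded to a nitrogen, and that nitrogen is bonded to a second nitrogen bearing a hydrogen. This second nitrogen leads to a fluorinated aryl ring. Its carbon C6 lies between the carbon bearing nitrogen and the carbon bearing fluorine, and C6 is bonded to Pd4.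

What else sits on the metal? The phosphine is di-tert-butylmethylphosphine, bound through P3. O5 also gives both electrons of its bond to Pd4, and O5 carries H5 and B1. On B1 you find two hydroxyl groups and a fluorophenyl ring, attached through C2.

Which group moves? That fluorophenyl ring travels from boron to palladium. The bond Pd4-C2 is completed, and C2-B1 is lost.

The step is the transmetalation of an aryl boronate to palladium.

Now for what the drawing leaves open. Where does C2 begin? C2 already touches Pd4 at the start, though the drawing shows no bond between the two. How do the groups stand round the metal? At the saddle point C2 stands opposite P3, and O5 opposite C6. At the transition state the angle P3-Pd4-C2 is 175°, after the step 177°. The angle C2-Pd4-O5 moves from 71° through 80° at the saddle to 89°.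

How far do the bonds travel? Pd4-C2 measures 2.15 Å at the saddle, against 2.30 Å before the step and 2.03 Å after the step. C2-B1 is 1.66 Å before the step and 1.98 Å at the saddle point. And what of the oxygen? B1-O5 comes to 1.48 Å at the saddle, against 1.55 Å before the step and 1.39 Å after the step. Before the step Pd4-O5 is 2.11 Å, at the saddle point 2.14 Å.

The potential was fitted to ωB97M-V in def2-TZVPD.

Where does H5 end up? H5···O8 is 3.4 Å before the step, 3.4 Å at the saddle point and 2.2 Å after the step.

How does the energy run? Barriers count from the starting minimum, as gas-phase electronic energy.

Your path makes a climb of 9.9 kcal/mol to the saddle point.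

A single starting conformer underlies the barrier.

And the end of the step? The second minimum sits 5.0 kcal/mol below the first. From that minimum you face a return barrier of 14.9 kcal/mol.

No further arrangement of the groups round palladium was computed.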